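Note to self: the ketene and alkyne step, written so I can rebuild it from the structures alone.

At the reactant end of the path, before any bond has started to change, there are two separate molecules, and the whole reaction as drawn is `COC[C:1](COC)=[C:5]=O.[CH:9]#[CH:8]>>COC[C:1]1(COC)[C:5](=O)[CH:9]=[CH:8]1`. On the left stand the ketene `COCC(=C=O)COC` and the alkyne `C#C`; on the right stands the single product, the cyclobutenone `COCC1(COC)C=CC1=O`. As drawn, from left to right, this step is a [2+2] cycloaddition of a ketene with an alkyne to a cyclobutenone.

Start with the ketene. C1 is doubly bonded to C5, and C5 is doubly bonded to an oxygen atom. C5 carries nothing else. C1 carries two identical methoxymethyl groups and no hydrogen. The atoms next to C1 are therefore two methylene carbons, and each of those has an ether oxygen as its neighbour, which in turn holds a methyl group.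

The alkyne is ethyne itself: two carbons, C9 and C8, joined by a triple bond, each with one hydrogen and no other substituent. The two ends are identical as drawn, and the labels tell them apart by where each one goes. C9 is the carbon that bonds to C5, and C8 is the carbon that bonds to C1.

Now the bond changes. Two bonds form: C1-C8 and C5-C9. Nothing breaks as drawn; the other two changes are changes of order. C1-C5 drops to a single bond. C9-C8 goes from triple to double, and each hydrogen stays on its carbon. The carbon-oxygen double bond on C5 is drawn the same on both sides of the arrow.

Read the product round its ring, which has four carbon atoms: C1 to C5, C5 to C9, C9 to C8, C8 back to C1. C1 is now a ring carbon with four carbon neighbours: C5, C8 and the two methylene carbons of the methoxymethyl groups, which come through unchanged. C5 is the ring carbonyl carbon, bonded to C1, C9 and its oxygen. C9 and C8 are the alkene carbons of the ring, each with its one hydrogen. C9 stands next to the carbonyl carbon, and C8 stands next to the carbon with the two methoxymethyl groups. So both methoxymethyl groups sit on the ring carbon directly beside the carbonyl carbon, and the ring's double bond is joined to C5 on one side and to C1 on the other.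

How far a bond has come means the share that it has made of its change in Wiberg bond order between the path's two ends; energies are electronic, at B3LYP-D3(BJ)/def2-SVP, in the gas phase, counted from the complex of the two partners. The step has a barrier of 32.3 kcal/mol and a reaction energy of -37.4 kcal/mol. The saddle point in numbers: C1-C8 2.63 Å (bond order 0.26) and C5-C9 1.65 Å (bond order 0.67). On the mean the two forming bonds have come 46% of their way at the saddle point; the 39 steps of its class computed alike show a median of 42%, eight of ten between 29% and 46%: this step lies at the upper edge of that span, within a point of its end. Up to a reaction energy of -40.0 kcal/mol, their median, these steps make up the more downhill half, with saddle points at a median of 36%; the other half at 45%: in this class the bonds have come less far at the saddle points of the more downhill steps; this step is of the less downhill half. Three classes computed alike, in the order of their median reaction energies, each with that median and with the median of how far the bonds have come at its saddle points: this step's class, 39 steps: -40.0 kcal/mol, 42%; a 1,3-dipolar cycloaddition of an azide to an alkene, 470 steps: -20.4 kcal/mol, 35%; a loss of carbon dioxide from a 1,3,4-oxadiazol-2(3H)-one to a nitrile imine, 89 steps: +38.3 kcal/mol, 70%. Of every 100 steps of this step's class 0 have the bond in C1-C8's place further along at the saddle point, 97 the one in C5-C9's place, and in 3 the two are level or no call can be made; in this step C5-C9 is the further along. On a next step of this step's class allow for 13 points to either side of the class's median: eight of ten or more of its steps lie within that; less far the more downhill that next step is.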